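Two bonds have to be made in `CC(=O)[N-:4]/[N+:6](C)=[N:3]/C.C=CC[CH:9]=[CH2:5]>>C=CC[C@@H:9]1[N:4](C(C)=O)[N:6](C)[N:3](C)[CH2:5]1`: N3-C5 and N4-C9. No bond is drawn as breaking outright. N3-N6 is drawn double on the left and single on the right, and the same goes for C5-C9.

The step drawn here, read from left to right, is a 1,3-dipolar cycloaddition of an azimine to an alkene.

Take the azimine as drawn, `CC(=O)[N-:4]/[N+:6](C)=[N:3]/C`. Its three nitrogens form a chain with N6 in the middle. N6 carries one methyl group, N3 carries the other, and N4 carries the acetyl group. The partner is `C=CC[CH:9]=[CH2:5]`, which has two carbon-carbon double bonds. Only C5-C9 takes part; the other double bond stands unchanged on the right of the drawing. C5 is the methylene end, and C9 carries the allyl group. N3 has to reach C5 and N4 has to reach C9, while N6 gets no new bond to carbon. The methyl groups and the acetyl group stay where they are.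

The product `C=CC[C@H]1CN(C)N(C)N1C(C)=O` holds a five-membered ring of three nitrogens and two carbons, with the allyl group still attached to it. The transition state in the calculation has the endo shape, with allyl as the reference group.

In what follows, the level is B3LYP-D3(BJ)/def2-SVP in the gas phase and the energies are given in electronic energy, unless something else is named; a barrier is counted from the complex of the two partners, and by bond order is meant the Wiberg bond order in the IAO basis.

Start with the two pairs of atoms that have to meet, N3 with C5 and N4 with C9. 24% into the stretch of the path in which the bonds change, the electronic energy at B3LYP-D3(BJ)/def2-SVP in the gas phase stands at 9.2 kcal/mol above the complex of the two partners; N3-C5 is 2.42 Å long (bond order 0.13), N4-C9 is 2.51 Å long (0.11).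

Where does the transition state lie? The transition state comes at 52% of the stretch of the path in which the bonds change. Judged by how far the bond changes have come, the transition state is early.

What do N3-C5 and N4-C9 look like at that point? 52% into the stretch of the path in which the bonds change, the electronic energy at B3LYP-D3(BJ)/def2-SVP in the gas phase stands at 13.9 kcal/mol above the complex of the two partners; N3-C5 is 2.07 Å long (bond order 0.42), N4-C9 is 2.19 Å long (0.33).

How high is the climb to that point? In the calculation it comes out as a 13.9 kcal/mol barrier in electronic energy above the complex of the two partners at B3LYP-D3(BJ)/def2-SVP in the gas phase. Right beside it stands a 17.6 kcal/mol barrier in electronic energy above the complex of the two partners at ωB97M-V/def2-TZVP//B3LYP-D3(BJ)/def2-SVP in the gas phase.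

Past the top, the path runs in one stage. Now look again at N3-C5 and N4-C9, the two links that close the ring. 99% into the stretch of the path in which the bonds change, the electronic energy at B3LYP-D3(BJ)/def2-SVP in the gas phase stands at 17.5 kcal/mol below the complex of the two partners; N3-C5 is 1.50 Å long (bond order 0.97), N4-C9 is 1.63 Å long (0.88).

The point at 99% of that stretch is not the path's end: its energy stands 13.4 kcal/mol above the minimum at the product end of the path. The calculation gives a -30.9 kcal/mol reaction energy in electronic energy between the minima at the two ends of the path at B3LYP-D3(BJ)/def2-SVP in the gas phase.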